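The question is how high the barrier stands on each of the four paths by which `C/[N+:6]([O-:9])=[CH:3]/C1CC1` and `C/[CH:8]=[CH:4]/CC#N` can close to a ring of five atoms. In the first molecule, C3 bears a cyclopropyl group and a hydrogen and is double-bonded to N6, which carries the positive formal charge, a methyl group and O9 with the negative formal charge. In the second, C8 bears a methyl group, C4 bears a cyanomethyl group, and the two groups stand trans across the C4-C8 double bond.

Two bonds must form, and the ends can pair in two ways. One pairing is `C/[N+:6]([O-:9])=[CH:3]/C1CC1.C/[CH:8]=[CH:4]/CC#N>>C[N:6]1[O:9][C@@H:8](C)[C@H:4](CC#N)[C@@H:3]1C1CC1`. Here C3-C4 and O9-C8 form, and the methyl-bearing carbon ends up bound to oxygen. The other pairing is `C/[N+:6]([O-:9])=[CH:3]/C1CC1.C/[CH:8]=[CH:4]/CC#N>>C[N:6]1[O:9][C@@H:4](CC#N)[C@H:8](C)[C@@H:3]1C1CC1`. Here C3-C8 and O9-C4 form, and the methyl-bearing carbon ends up bound to carbon. In both, C3-N6 and C4-C8 drop to single bonds. Each pairing comes in an endo and an exo form, with methyl as the reference group, and these are the four paths.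

The forecaster reasoned that the methyl group on C8 would push electron density and that the cyanomethyl group on C4 would pull it. The forecaster expected that C3 would attack C4 and that O9 would close onto C8. It reasoned that positive character would sit at C8 beside the methyl group. The forecaster judged that the opposite pairing would fight this polarisation and that it would bring the cyanomethyl group onto the oxygen-bound carbon. The forecaster expected that the pairing of C3 with C4 would give the two lower barriers. The forecaster thought that the exo approach would keep the inward alkene substituent away from the N6 methyl group. Each exo path should lie slightly below its endo partner.

The level is ωB97M-V/def2-TZVP//B3LYP-D3(BJ)/def2-SVP in the gas phase, the energies are given in electronic energy and a barrier is counted from the separated molecules, unless something else is named. The blind forecast that the barriers would rise in the order the exo methyl-bearing carbon at oxygen path, the endo methyl-bearing carbon at oxygen path, the exo methyl-bearing carbon at carbon path and the endo methyl-bearing carbon at carbon path does not hold: in rising order of the barrier in electronic energy above the separated molecules at ωB97M-V/def2-TZVP//B3LYP-D3(BJ)/def2-SVP in the gas phase: the exo methyl-bearing carbon at oxygen path, 12.4 kcal/mol, and the endo methyl-bearing carbon at carbon path, 13.4 kcal/mol, about the same; the exo methyl-bearing carbon at carbon path, 17.1 kcal/mol, and the endo methyl-bearing carbon at oxygen path, 17.5 kcal/mol, about the same.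

The saddle points show what each path has done to its bonds. Bond orders are Wiberg bond orders in the IAO basis, at B3LYP-D3(BJ)/def2-SVP. For the pairing of C3 with C4, the optimised structure of the endo form has lengths of 2.25 Å for C3-C4 and 2.08 Å for O9-C8 at the transition state of the endo methyl-bearing carbon at oxygen path and a synchronicity of 1.00 at the transition state of the endo methyl-bearing carbon at oxygen path. On average the two forming bonds stand at 38% of their change in bond order at the transition state of the endo methyl-bearing carbon at oxygen path. In this structure, O9-C8 and C3-C4 are about equally far along at the transition state of the endo methyl-bearing carbon at oxygen path, and the transition state of the endo methyl-bearing carbon at oxygen path is early.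

The exo form of this pairing has lengths of 2.17 Å for C3-C4 and 2.05 Å for O9-C8 at the transition state of the exo methyl-bearing carbon at oxygen path and a synchronicity of 0.97 at the transition state of the exo methyl-bearing carbon at oxygen path. On average the two forming bonds stand at 41% of their change in bond order at the transition state of the exo methyl-bearing carbon at oxygen path, and the transition state of the exo methyl-bearing carbon at oxygen path is central.

Then comes the pairing of C3 with C8, whose exo form shows lengths of 2.18 Å for C3-C8 and 2.08 Å for O9-C4 at the transition state of the exo methyl-bearing carbon at carbon path and a synchronicity of 0.95 at the transition state of the exo methyl-bearing carbon at carbon path. On average the two forming bonds stand at 40% of their change in bond order at the transition state of the exo methyl-bearing carbon at carbon path. Here C3-C8 and O9-C4 are about equally far along at the transition state of the exo methyl-bearing carbon at carbon path, and the transition state of the exo methyl-bearing carbon at carbon path is central.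

The endo form of this pairing shows lengths of 2.13 Å for C3-C8 and 2.08 Å for O9-C4 at the transition state of the endo methyl-bearing carbon at carbon path and a synchronicity of 0.93 at the transition state of the endo methyl-bearing carbon at carbon path. On average the two forming bonds stand at 42% of their change in bond order at the transition state of the endo methyl-bearing carbon at carbon path, and the transition state of the endo methyl-bearing carbon at carbon path is central.

Now the barriers themselves, path against path. The barrier in electronic energy above the separated molecules at ωB97M-V/def2-TZVP//B3LYP-D3(BJ)/def2-SVP in the gas phase of the exo methyl-bearing carbon at oxygen path and that of the endo methyl-bearing carbon at carbon path lie 1.0 kcal/mol apart, which counts as about the same. The exo methyl-bearing carbon at oxygen path and the endo methyl-bearing carbon at carbon path lie too close to name a winner. For the two remaining paths, the barrier in electronic energy above the separated molecules at ωB97M-V/def2-TZVP//B3LYP-D3(BJ)/def2-SVP in the gas phase of the exo methyl-bearing carbon at carbon path lies 4.7 kcal/mol above that of the exo methyl-bearing carbon at oxygen path. In the same comparison, the barrier in electronic energy above the separated molecules at ωB97M-V/def2-TZVP//B3LYP-D3(BJ)/def2-SVP in the gas phase of the endo methyl-bearing carbon at oxygen path lies 5.1 kcal/mol above that of the exo methyl-bearing carbon at oxygen path.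

On the product side the four reaction energies stand in rising order of the reaction energy in electronic energy between the separate, relaxed molecules of the two sides at ωB97M-V/def2-TZVP//B3LYP-D3(BJ)/def2-SVP in the gas phase: the exo methyl-bearing carbon at oxygen path, -34.8 kcal/mol, and the endo methyl-bearing carbon at carbon path, -34.7 kcal/mol, and the exo methyl-bearing carbon at carbon path, -34.0 kcal/mol, about the same; the endo methyl-bearing carbon at oxygen path, -32.5 kcal/mol.

The calculation that supplied the geometries comes to a 7.4 kcal/mol barrier in electronic energy above the separated molecules at B3LYP-D3(BJ)/def2-SVP in the gas phase on the exo methyl-bearing carbon at oxygen path and a 7.9 kcal/mol barrier in electronic energy above the separated molecules at B3LYP-D3(BJ)/def2-SVP in the gas phase on the endo methyl-bearing carbon at carbon path. The other two paths show an 11.1 kcal/mol barrier in electronic energy above the separated molecules at B3LYP-D3(BJ)/def2-SVP in the gas phase on the exo methyl-bearing carbon at carbon path and an 11.8 kcal/mol barrier in electronic energy above the separated molecules at B3LYP-D3(BJ)/def2-SVP in the gas phase on the endo methyl-bearing carbon at oxygen path.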